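Two groups stand at the reacting atoms of `C[Si](C)(C)O[CH2:9][C:2][Cl:3]>>C[Si](C)(C)O/[CH:9]=[CH:2]\[Cl:3]`: a trimethylsilyloxy group on C9 and a chlorine atom, Cl3, on C2. The oxygen of that group is bonded directly to C9, and the silicon with its three methyl groups lies one bond beyond the oxygen. Besides the oxygen and C2, C9 in the reactant `C[Si](C)(C)O[CH2:9][C:2][Cl:3]` bears two hydrogens, one of them named H9. C2 has C9 and Cl3 as its two neighbours. Seen from C2, the oxygen stands on the neighbouring atom; seen from C9, the chlorine does. The step drawn here, read from left to right, is a 1,2-shift of hydrogen in a singlet carbene.

Counting neighbours gives the first account of the change. On the left, C2 has two neighbours and C9 has four. In the product `C[Si](C)(C)O/[CH:9]=[CH:2]\[Cl:3]`, each of these carbons has three. The two structures hold the same atoms, and the difference lies in where H9 is bonded. The H9-C9 bond breaks, and a new bond, H9-C2, forms. One bond thus forms and one breaks, and the same hydrogen takes part in both. H9 passes between two neighbouring carbons, and these stay bonded to each other on both sides of the arrow. C9-C2 rises to a double bond: it is drawn single on the left and double on the right. C2-Cl3 is drawn as a single bond on both sides. The bond from C9 to the oxygen is also drawn single on both sides. The second hydrogen stays on C9, and the silicon and its three methyl groups stand as they did in the reactant. The carbon that bore two hydrogens now bears one, and the carbon that bore none now bears H9. Each carbon of the new double bond thus carries one hydrogen and one further substituent: the trimethylsilyloxy group on C9 and Cl3 on C2.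

Energies are electronic, at B3LYP-D3(BJ)/def2-SVP in the gas phase, counted from the minimum at the reactant end of the path; how far a bond has come means the share made of its change in Wiberg bond order between the path's two ends. The barrier comes to 4.1 kcal/mol, the reaction energy to -63.9 kcal/mol. The saddle point in numbers: H9-C2 1.49 Å (bond order 0.31) and H9-C9 1.23 Å (bond order 0.58). 32%: so far, on the mean, the two forming and breaking bonds have come at the saddle point; over 74 steps of the class, computed alike, the median is 48%, and the middle eight tenths run from 38% to 52%: this step lies under the lower end of that span. Halved at the median of their reaction energies, -53.6 kcal/mol, these steps show a median of 44% at the saddle points of the more downhill half and of 51% in the other half: in this class the bonds have come less far at the saddle points of the more downhill steps; this step is of the more downhill half. Three classes computed alike, in the order of their median reaction energies, each with that median and with the median of how far the bonds have come at its saddle points: this step's own class, 74 steps: -53.6 kcal/mol, 48%; 210 steps of the kind a four-electron ring opening of a 2H-oxete: -27.6 kcal/mol, 48%; 38 steps of the kind an uncatalysed transfer of two hydrogens from an alcohol to an imine: +2.2 kcal/mol, 52%. Eight of ten or more of the steps of this step's class keep within 10 points of its median; allow for as much on a next step of the class; less far the more downhill that next step is.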